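Seeing `[H]/[N:7]=[N:6]\[N:4](C)[C:5]#[CH:1]` beside its products `[CH2:1]=[C:5]=[N:4]C` and `[N:7]#[N:6]`, the forecaster thought of a retro-ene fragmentation running through a cyclic array. The drawn structures allow that reading. H7 sits on N7, the terminal nitrogen of the chain. N7 is double-bonded to N6, N6 is bonded to N4, N4 carries a methyl group and the alkynyl carbon C5, and C5 is triply bonded to the terminal carbon C1. Counting H7, N7, N6, N4, C5 and C1 gives a ring of six atoms. Within it C1-H7 forms, N7-H7 breaks and N4-N6 breaks, and dinitrogen leaves.

The forecaster reasoned that the expulsion of dinitrogen should give the step an unusually large driving force. It reasoned that a weak nitrogen-nitrogen single bond would be traded for a very strong triple bond. The forecaster held that the methyl group on N4 would ease the making of the new carbon-nitrogen double bond, and that C1 would accept the hydrogen readily within a six-membered ring. On the barrier, the forecaster argued that retro-ene steps shedding a small stable molecule should run below ordinary hydrocarbon cases, and it expected the breaking of a bond from nitrogen to hydrogen to help further. From the strong release of energy the forecaster inferred that the transition state should come early. It pictured the hydrogen as still mostly bound to N7 with that bond stretched only a little, and it expected the contact to C1 to be still long.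

The geometry comes before the energies. The reactant minimum has N7-H7 at 1.05 Å at the reactant end of the path and N4-N6 at 1.40 Å. At the saddle point the calculation gives 1.82 Å for C1-H7 and 1.10 Å for N7-H7 and 1.66 Å for N4-N6 at the transition state. The stationary point carries a single imaginary frequency of 402i cm-1. As for the motion in that mode, of the stretching of the three forming and breaking bonds in the imaginary mode, C1-H7 makes up 52%, and of the stretching of the three forming and breaking bonds in the imaginary mode, N4-N6 makes up 42%. For the remaining bond, of the stretching of the three forming and breaking bonds in the imaginary mode, N7-H7 makes up 7%.

How far has each bond changed at this point? A convention is needed here: by bond order is meant the Wiberg bond order in the IAO basis, by charge the IAO charge, at B3LYP-D3(BJ)/def2-SVP. By this count, C1-H7 has covered 12% of the way to its product bond order at the transition state, and N7-H7 has covered 15% of the way to its product bond order. For the bond between the two nitrogen atoms, N4-N6 has covered 33% of the way to its product bond order. Over the whole set, the three forming and breaking bonds have made 20% of their change in bond order on average. The calculation also gives a synchronicity of 0.68 at the transition state, and the path has a single stage. The charges at the two ends of the hydrogen transfer can be followed as well: the calculation gives -0.25 e on C1 at the reactant end of the path and -0.34 e on C1 at the transition state.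

The energies need their own convention: barriers are counted from the minimum at the reactant end of the path; unless something else is named they are given in electronic energy, in the gas phase, at M06-2X/def2-TZVP//B3LYP-D3(BJ)/def2-SVP. With three functionals, the same saddle point gives a barrier in electronic energy above the minimum at the reactant end of the path in the gas phase of 5.2 kcal/mol at B3LYP-D3(BJ)/def2-SVP, 7.0 kcal/mol at ωB97M-V/def2-TZVP and 7.7 kcal/mol at M06-2X/def2-TZVP. For the whole step the calculation gives a reaction energy of -77.4 kcal/mol in electronic energy between the minima at the two ends of the path at M06-2X/def2-TZVP//B3LYP-D3(BJ)/def2-SVP in the gas phase.

The verdicts can now be taken item by item. On the height of the climb, the blind forecast of 27.0 kcal/mol for the barrier in electronic energy above the minimum at the reactant end of the path at M06-2X/def2-TZVP//B3LYP-D3(BJ)/def2-SVP in the gas phase came out 19.3 kcal/mol too high. On the place of the saddle point along the path, the blind forecast that the transition state would be early holds: the transition state is early. On the forming bond, the blind forecast of 1.50 Å for C1-H7 at the transition state came out 0.32 Å too short. On the bond that gives up the hydrogen, the forecast of 1.20 Å for N7-H7 came out 0.10 Å too long, which counts as a hit.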